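I start where the forecaster started. The forecaster thought of a cycloaddition in which the furan ring supplies four carbons and the chlorinated enal supplies two. It reasoned that both new bonds should form within one transition state.

Let me fix the atoms before going on. The reaction is `C=C/C=C/[c:5]1o[cH:4][cH:3][cH:1]1.O=C/[CH:7]=[CH:2]/Cl>>C=C/C=C/[C@@:5]12O[C@@H:4]([CH:3]=[CH:1]1)[C@H:7](C=O)[C@H:2]2Cl`. To name the two molecules: partner A is `C=C/C=C/[c:5]1[cH:1][cH:3][cH:4]o1`, which bears C1, C3, C4 and C5, and partner B is `O=C/[CH:7]=[CH:2]/Cl`, which bears C2 and C7. C5 carries the butadienyl chain. C4 is the other carbon next to the ring oxygen. C2 carries the chlorine. C7 carries the aldehyde group. Two bonds form, C5-C2 and C4-C7. The oxygen ends up as a bridge in the product. The reacting atoms form a ring of six atoms at the saddle point, and the approach is exo with the enal s-cis.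

Now the forecaster's argument for the barrier. The forecaster reasoned that the furan would be a reluctant partner, since it should have to give up the stabilisation of its ring. It thought that the butadienyl chain would push electron density into the ring and help somewhat. The forecaster judged that the aldehyde group and the chlorine should both make the enal reactive. It reasoned that the s-cis enal would stay conjugated and should accept electrons readily. From these opposing pulls the forecaster expected a moderately high barrier.

Then its argument for the lengths. The forecaster thought that C2 would be the electrophilic end and would seek the diene terminus. The forecaster argued that C5 would become a fully substituted carbon, and that the bond forming there should therefore stay long. It expected C4-C7 to be the tighter contact and C5-C2 to be the longer one.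

Finally the position. The forecaster reasoned that furan cycloadditions should release only a limited amount of energy. The forecaster concluded that the saddle point should sit midway along the path.

That is the forecast. Now I go through the calculation item by item.

Geometry comes up front. I look at the substituted terminus, and the optimised saddle point has C5-C2 at 1.98 Å at the transition state. On that distance: the forecast of 2.35 Å for C5-C2 was 0.37 Å too long. Next the unsubstituted terminus, where I find C4-C7 at 2.17 Å. The forecast of 2.20 Å for C4-C7 was 0.03 Å too long, which counts as a hit. Setting the two side by side, C4-C7 at the transition state, 2.17 Å, is longer than C5-C2, 1.98 Å. The forecaster's guess that C4-C7 would be the tighter contact does not hold.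

Lengths alone do not tell me how much bonding is there. I want bond orders, and I need their definition: the bond orders are of Wiberg's kind, in the IAO basis and the charges are IAO charges, at B3LYP-D3(BJ)/def2-SVP. With that settled, the bond order of C5-C2 at the transition state, 0.51, is larger than that of C4-C7, 0.40. Counted against the product, C5-C2 has covered 55% of the way to its product bond order at the transition state, and C4-C7 has covered 43% of the way to its product bond order. As a mean, on average the two forming bonds stand at 49% of their change in bond order. Where the saddle point lies on the path: the blind forecast that the transition state would be central holds: the saddle point is central.

I also want to know which way the electrons move. In the computed wavefunction partner A has given up 0.21 e of charge at the transition state.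

Energy is what remains. The convention must be stated once: what follows is electronic energy at ωB97M-V/def2-TZVP on geometries from B3LYP-D3(BJ)/def2-SVP in the gas phase wherever nothing else is named, with each barrier counted from the separated molecules. The products lie at a reaction energy of -9.0 kcal/mol in electronic energy between the separate, relaxed molecules of the two sides at ωB97M-V/def2-TZVP//B3LYP-D3(BJ)/def2-SVP in the gas phase. The climb to the saddle point comes out as a 20.5 kcal/mol barrier in electronic energy above the separated molecules at ωB97M-V/def2-TZVP//B3LYP-D3(BJ)/def2-SVP in the gas phase. For this height, the blind forecast of 24.0 kcal/mol for the barrier in electronic energy above the separated molecules at ωB97M-V/def2-TZVP//B3LYP-D3(BJ)/def2-SVP in the gas phase was 3.5 kcal/mol too high.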